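`c1ccc([C:2]#[N+:9][S-:4])cc1.Cl[C:6]#[CH:5]>>Cl[c:6]1[s:4][n:9][c:2](-c2ccccc2)[cH:5]1`

`c1ccc([C:2]#[N+:9][S-:4])cc1.COC[C:6]#[CH:5]>>COC[c:6]1[s:4][n:9][c:2](-c2ccccc2)[cH:5]1`

Each of the two reactions drawn here, read from left to right, is a 1,3-dipolar cycloaddition of a nitrile sulfide to an alkyne.

The chloro member and the methoxymethyl member start from the same molecule, `[S-:4][N+:9]#[C:2]c1ccccc1`, a nitrile sulfide. In it a phenyl group stands on C2, C2 is triple-bonded to N9, and N9, with a formal positive charge, is bonded to S4, with a formal negative charge. The partner in each reaction is a terminal alkyne with the triple bond C5-C6, a hydrogen on C5 and a substituent on C6. The same two bonds form in both reactions: C2-C5 joins the phenyl-bearing carbon of the nitrile sulfide to the hydrogen-bearing carbon of the alkyne, and S4-C6 joins the sulfur to the substituted alkyne carbon. As drawn, no bond breaks, and C2-N9 and C5-C6 stay in place as ring bonds. The one group that is changed stands on C6: a chlorine atom in the chloro member, and in the methoxymethyl member a methoxymethyl group attached through its methylene carbon. This group sits directly on an atom that forms a new bond. Each product is an isothiazole, a five-membered ring of one sulfur, one nitrogen and three carbons. In both products the phenyl group stands on C2, the varied group on C6, and the hydrogen on C5.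

Both media use one set of geometries, optimised in the gas phase; a barrier means, for both members, the height above the separated molecules; at 1.0 kcal/mol or less a gap counts as too close to call; the numbers compared are electronic energies at B3LYP-D3(BJ)/def2-SVP. In the gas phase the calculation gives 8.6 kcal/mol for the chloro member and 5.3 kcal/mol for the methoxymethyl member; the methoxymethyl member's is the lower by 3.3 kcal/mol. The chloro member's barrier stands at 9.7 kcal/mol and the methoxymethyl member's at 6.7 kcal/mol in a conductor-like polarizable continuum model of toluene; the gap is 3.0 kcal/mol, and the lower barrier is the methoxymethyl member's. The change from the gas phase to the conductor-like model of toluene moves the chloro member's barrier by +1.1 kcal/mol and the methoxymethyl member's by +1.4 kcal/mol; the gap, the methoxymethyl member's barrier less the chloro member's, goes from -3.3 kcal/mol to -3.0 kcal/mol: a move of 0.3 kcal/mol. Across 383 counted pairs of 291 reactions in this class, barriers move by 1.2 kcal/mol in the median, gaps by 0.1 kcal/mol, each taken without its sign; in eight of ten pairs the gap moves by 0.3 kcal/mol at most; 134 of the pairs have a gap that is called in the gas phase: in the conductor-like model of toluene the order is kept in 121 of these, turned round in none and too close to call in 13; this pair is one of those counted. As for a further pair of this class, the gap in the conductor-like model of toluene is estimated as the gap in the gas phase, plus or minus 0.3 kcal/mol in eight cases of ten; the barriers themselves move at least twice as far: 1.2 kcal/mol in the median against 0.1 kcal/mol; what is counted is what the change of medium does to a pair's gap, not the error of the continuum model. Worked on this pair: a move of 0.3 kcal/mol, within the allowance of 0.3 kcal/mol; the methoxymethyl member has the lower barrier in the gas phase and in the conductor-like model of toluene alike: the order holds.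

How often such an estimate holds was counted on some computed cases of the class; for further cases it may hold less often.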